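Faced with `c1(C[c:4]2[cH:3][c:1](nn2-c2ccccc2)-c2ccc(C)cc2)nnc(N)s1.[CH3:6]>>[C@@H:3]1([C:4](Cc2sc(nn2)N)N(c2ccccc2)N=[C:1]1c1ccc(C)cc1)[CH3:6]`, the forecaster reasoned that the new C3-C6 bond would cost the ring its aromatic character. What happens here is an attack of a small carbon radical at a ring carbon of a five-membered aromatic ring. The forecaster reasoned that the unpaired electron would land on C4. That centre should be well stabilised, with the neighbouring nitrogen able to donate its lone pair and spread the radical toward the phenyl ring. C1 would keep a carbon-nitrogen double bond conjugated with the tolyl ring. The forecaster concluded that the step should release energy and that its transition state should be early.

For the barrier, the natural yardstick would be methyl addition to a simple benzene ring. The five-membered ring should give up less than benzene, and the radical formed should be better stabilised. The forecaster assumed that C3 would offer no polar help, and it thought that carbon electron-rich. The forecaster judged that an unsubstituted C3 would be easy for a small radical to approach. Joining two separate species into one should add a further free-energy charge for lost translational and rotational entropy. The forecaster expected the forming bond to stay long at an early transition state, close to the value typical of methyl addition to aromatic rings.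

As drawn, the reactant ring has five atoms, and C3 is its one carbon that bears a hydrogen. In the product, C3 carries the methyl group, C1 is double-bonded to a ring nitrogen and C4 is the radical centre. Both C1-C3 and C3-C4 are drawn there as single bonds.

From here on, energies are gas-phase free energy (1 atm, 298 K, Grimme's treatment of low modes), counted from the isolated molecules. The neural network potential OrbMol v2 yielded both energies and geometries.

Turning to the energies, this addition has a barrier that comes to 20.4 kcal/mol; the blind forecast of 19.0 kcal/mol for the barrier was 1.4 kcal/mol too low. Next comes a -2.5 kcal/mol reaction energy between the separate, relaxed molecules of the two sides. The path started from a single initial conformer.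

The geometries can now be set side by side. In the reactant, the ring shows C3-C4 at 1.37 Å in the path's first minimum and a C1-C3 distance of 1.41 Å at the path's reactant end. At the transition state, the same two ring bonds show a C3-C4 separation of 1.40 Å in the transition state and a C1-C3 distance of 1.44 Å in the transition state. In the product, the calculation gives C3-C4 of length 1.50 Å at the product end of the path, a C1-C3 distance of 1.51 Å at the path's product end and a C3-C6 distance of 1.54 Å at the path's product end. The forming bond itself remains to be placed: the saddle point has C3-C6 at 2.12 Å in the transition state. The forecast of 2.30 Å for C3-C6 turned out 0.18 Å too long. The potential mimics ωB97M-V/def2-TZVPD. To match DFT on steps of this kind, the energy of the separated reactants was raised by four tenths of a kcal/mol.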